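`C[C-:6]=[N+:9]=[C:7](C)O.C[CH3:8]`

A methyl group sits on C6, a methyl group and a hydroxyl group sit on C7, and a methyl group sits on C8 in the reaction as drawn, `C[C-:6]=[N+:9]=[C:7](C)O.C[CH3:8]>>C/[C:6](=[N:9]/[CH:7](C)O)[CH2:8]C`. A carbon-carbon bond forms, a carbon-hydrogen bond forms, a carbon-hydrogen bond breaks and a carbon-nitrogen double bond becomes a single bond: this step and the other members of its class, steps that start from two molecules, taken from a public data set and computed anew, share this pattern of bonds. Of a structure only the changing bonds, and which of them have an atom in common, decide on membership; 10 non-hydrogen atoms is the largest member's size.

One molecule is a chain of three atoms, C6, N9 and C7, joined by two double bonds, with a formal minus charge on C6 and a formal plus charge on N9. Neither C6 nor C7 carries a hydrogen, and N9 has no neighbour beyond these two carbons. The other molecule is ethane, a neutral hydrocarbon; C8 is one of its two carbons, and H8 is one of the three hydrogens on C8. In ethane, C8-H8 breaks. C8 binds instead to the end of the chain with the minus charge: C8-C6 forms, a new carbon-carbon bond between the two molecules. H8 goes to C7, the other end of the chain, where C7-H8 forms. C7-N9 drops to a single bond. The product is one molecule with no formal charge. C6 now bears an ethyl group along with its methyl group, and C8 is the methylene carbon of that ethyl group. C7 now bears the former H8 along with its methyl and hydroxyl groups, and N9 has one double bond, to C6, and one single bond, to C7.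

Both barriers count from the separated molecules, at B3LYP-D3(BJ)/def2-SVP, with geometries and harmonic frequencies of that level, as ideal gases at 298.15 K and 1 atm each; in this class two molecules meet at the saddle point. A Gibbs free energy of activation adds to the electronic barrier the changes in zero-point energy, thermal enthalpy and, times minus the temperature, entropy. This step's barrier is 37.6 kcal/mol in electronic energy and 46.5 kcal/mol in free energy: a correction of +8.9 kcal/mol. +10.8 kcal/mol is the entropy term by itself: where two molecules moved and turned freely, one unit does so at the saddle point, and the rest has become vibration. 64 steps counted for the class: a median correction of +9.7 kcal/mol, four in five between +8.0 kcal/mol and +11.4 kcal/mol; this step's correction lies inside that range. A margin of 1.7 kcal/mol around the electronic barrier plus 9.7 kcal/mol took in at least four in five of these steps: keep it for a further step. On this step the rule predicts 47.3 kcal/mol, the calculation finds 46.5 kcal/mol, 0.8 kcal/mol away, inside the margin.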